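`C[N:10]1[C:6](=[O:4])[C:7](=[O:5])[CH:3]=[C:8]1c1cccc(C#N)c1`

A: N10 carries a methyl group and sits in a five-membered ring between C6 and C8. C6 bears the carbonyl oxygen O4, and its neighbour C7 bears the carbonyl oxygen O5. C7 is joined to C3, a ring carbon with one hydrogen, and C3 is double bonded to C8. C8 holds an aryl ring with a cyano group at its meta position.

B: What does the step do to that ring?

A: The reaction as drawn is `C[N:10]1[C:6](=[O:4])[C:7](=[O:5])[CH:3]=[C:8]1c1cccc(C#N)c1>>C/[N:10]=[C:8](\c1cccc(C#N)c1)[CH:3]=[C:7]=[O:5].[C-:6]#[O+:4]`. The step drawn here, read from left to right, is a loss of carbon monoxide from a pyrrole-2,3-dione to an imidoylketene. N10-C6 and C6-C7 break, so C6 leaves with O4 as carbon monoxide. In the open chain N10-C8 rises to a double bond, C3-C8 drops to a single bond, and C7-C3 rises to a double bond, while in the carbon monoxide C6-O4 rises to a triple bond.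

B: What would one expect from the structures alone?

A: The forecaster reasoned that a bond between two carbonyl carbons would be weak. The forecaster argued that stretching C6-C7 would let C7 relax toward the ketene. N10-C6 should resist as an amide bond until the carbon monoxide had largely left.

B: And the sequence?

A: C6-C7 was expected to lengthen ahead of N10-C6. The path should then run in two stages, with N10-C6 releasing past the saddle point. The forecaster concluded that the transition state would sit near the middle of the path, because the stronger bond would still be intact there. The forecaster guessed a barrier height from the cost of losing ring conjugation.

B: Let us walk the path, then. On what terms?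

A: Energies are given in electronic energy at B3LYP-D3(BJ)/def2-SVP in the gas phase, unless something else is named, and a barrier is counted from the minimum at the reactant end of the path. By bond order is meant the Wiberg bond order in the IAO basis, by charge the IAO charge.

B: What do N10-C6 and C6-C7 look like low on the climb?

A: 3% into the stretch of the path in which the bonds change, the electronic energy at B3LYP-D3(BJ)/def2-SVP in the gas phase stands at 9.2 kcal/mol above the minimum at the reactant end of the path; N10-C6 is 1.43 Å long (bond order 1.07), C6-C7 is 1.72 Å long (0.78).

B: Do the two bonds change together or one after the other?

A: N10-C6 is half changed at 37% of the stretch of the path in which the bonds change, and C6-C7 is half changed at 41% of that stretch. The blind forecast that C6-C7 would change before N10-C6 along the path stays open: the calculation does not settle it. On the shape of the path, the forecast that the path would run in two stages does not hold: along the path the bonds change in one stage.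

B: Where does the transition state lie?

A: The transition state lies at 56% of the stretch of the path in which the bonds change. The blind forecast that the transition state would be central does not hold: judged by how far the bond changes have come, the transition state is late.

B: How high is the barrier?

A: The calculation finds a barrier in electronic energy above the minimum at the reactant end of the path at B3LYP-D3(BJ)/def2-SVP in the gas phase that comes to 44.5 kcal/mol. Beside it stands a barrier in electronic energy above the minimum at the reactant end of the path at ωB97M-V/def2-TZVP//B3LYP-D3(BJ)/def2-SVP in the gas phase that comes to 42.6 kcal/mol. As for the height, the blind forecast of 33.0 kcal/mol for the barrier in electronic energy above the minimum at the reactant end of the path at B3LYP-D3(BJ)/def2-SVP in the gas phase came out 11.5 kcal/mol too low.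

B: What do N10-C6 and C6-C7 look like at the top?

A: 56% into the stretch of the path in which the bonds change, the electronic energy at B3LYP-D3(BJ)/def2-SVP in the gas phase stands at 44.5 kcal/mol above the minimum at the reactant end of the path; N10-C6 is 2.09 Å long (bond order 0.32), C6-C7 is 2.27 Å long (0.24). The point at 56% of that stretch is not the path's end: its energy stands 7.7 kcal/mol above the minimum at the product end of the path. The calculation gives a reaction energy of 36.8 kcal/mol in electronic energy between the minima at the two ends of the path at B3LYP-D3(BJ)/def2-SVP in the gas phase. B3LYP-D3(BJ)/def2-SVP puts this step's reaction energy too high: on the same geometries ωB97M-V/def2-TZVP gives +27.8 kcal/mol.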